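Which bonds have to be made and broken in `FC(F)(F)[C:5]#[N+:4][S-:1].C[CH:6]=[O:9]>>C[C@@H:6]1[S:1][N:4]=[C:5](C(F)(F)F)[O:9]1`, and how high is the barrier of this step?

As drawn, from left to right, this step is a 1,3-dipolar cycloaddition of a nitrile sulfide to a carbonyl group.

Two new bonds have to be made: C5-O9, between the carbon of the nitrile sulfide and the carbonyl oxygen, and S1-C6, between the terminal sulfur and the carbonyl carbon. No bond breaks outright, as every atom pair bonded on the left stays bonded on the right. Two bonds lose order instead. C5-N4 is drawn as a triple bond on the left and as a double bond on the right. O9-C6 is drawn as a double bond on the left and drops to a single bond on the right.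

Now the two molecules. The nitrile sulfide holds a chain of three atoms: C5, N4 and S1, in that order. N4 stands in the middle and carries the formal positive charge. S1 stands at one end, carries the formal negative charge and has no other neighbour. C5 stands at the other end and bears a trifluoromethyl group. The other molecule is acetaldehyde. Its carbonyl carbon C6 bears a methyl group and a hydrogen, and its oxygen O9 has no neighbour besides C6.

The product is a neutral five-membered ring of S1, N4, C5, O9 and C6, with the formal charges gone. C5 now bears O9 beside its trifluoromethyl group, and C6 now bears S1 and O9 beside its methyl group and hydrogen, which makes C6 a stereocentre, drawn in one configuration.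

Counted from the separated molecules: electronic energies, gas phase, geometries from B3LYP-D3(BJ)/def2-SVP throughout.

2.0 kcal/mol at B3LYP-D3(BJ)/def2-SVP, 4.6 kcal/mol at B3LYP-D3(BJ)/def2-TZVP: this step's barrier moves by +2.6 kcal/mol between the two.

Its class, 42 steps computed alike, has a median of +3.3 kcal/mol for that change, with eight of ten from +2.3 kcal/mol to +4.1 kcal/mol: this step lies inside that span.

Add the class's median to a barrier at B3LYP-D3(BJ)/def2-SVP: in eight of ten or more of these steps the sum lay within 1.0 kcal/mol of the barrier at B3LYP-D3(BJ)/def2-TZVP; on a next step of the class allow for as much.

For this step the sum is 5.3 kcal/mol and the barrier at B3LYP-D3(BJ)/def2-TZVP 4.6 kcal/mol: 0.7 kcal/mol apart, within the allowance; taken as it is, the barrier at B3LYP-D3(BJ)/def2-SVP misses that at B3LYP-D3(BJ)/def2-TZVP by 2.6 kcal/mol; this step is one of the 42 steps counted.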